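`C[N-:6][N+:2]#[C:9]c1ccc(F)cc1.C=[C:4]=[CH2:8]>>C=[C:4]1[C:9](c2ccc(F)cc2)=[N:2][N:6](C)[CH2:8]1`

`CC[C:9]#[N+:2][N-:6]C.C=[C:4]=[CH2:8]>>C=[C:4]1[C:9](CC)=[N:2][N:6](C)[CH2:8]1`

The pair shown is made of two reactions of a single class: each time, from left to right as drawn, a 1,3-dipolar cycloaddition of a nitrile imine to an alkene.

A single group separates the two reactions: the substituent on C9 is a 4-fluorophenyl group in the 4-fluorophenyl member and an ethyl group in the ethyl member. The left-hand side of each reaction holds two molecules. One is a nitrile imine with the chain C9, N2, N6, in which C9 is triply bonded to N2, N2 carries a positive formal charge, and N6 carries a negative formal charge and a methyl group. The other is allene, whose central atom C4 is doubly bonded to the methylene end C8 and to a second methylene end. The right-hand side holds one molecule, a five-membered ring of C9, N2, N6, C8 and C4, with an exocyclic methylene group on C4. Two bonds are new there: C9-C4 and N6-C8. C9-N2 is a double bond on the right-hand side, C4-C8 drops to a single bond, and both formal charges are gone. On both sides the varied group stands directly on C9, an atom whose bonds change. In the 4-fluorophenyl member a ring carbon is the attached atom, and the fluorine stands para to it. In the ethyl member the attached atom is the methylene carbon of the ethyl group.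

Either member's reaction energy is a difference between the separate, relaxed molecules of the two sides: right-hand side less left-hand side; which member has the lower, that is the more negative, reaction energy is said only for differences above 1.0 kcal/mol; what is compared throughout is the reaction energy at B3LYP-D3(BJ)/def2-SVP in the gas phase; reactants and products keep the structures optimised at B3LYP-D3(BJ)/def2-SVP, where their harmonic frequencies are computed as well; free energy is meant at 298.15 K, with each molecule as an ideal gas at 1 atm; both reactions join two molecules into one; the entropy lost with the free motion of two molecules enters only the free energy, with a plus sign.

For the reaction energy in electronic energy the calculation returns -79.3 kcal/mol for the 4-fluorophenyl member and -80.1 kcal/mol for the ethyl member; with a difference of 0.8 kcal/mol no lower member is named.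

The 4-fluorophenyl member's reaction energy in free energy amounts to -59.1 kcal/mol, the ethyl member's to -60.7 kcal/mol; the ethyl member's reaction energy is the lower of the two, by 1.6 kcal/mol.

The difference, the ethyl member's reaction energy less the 4-fluorophenyl member's, is what a formal exchange would cost or give: the ethyl member's reaction forwards together with the 4-fluorophenyl member's backwards.

Between electronic energy and free energy the shifts in reaction energy are +20.2 kcal/mol for the 4-fluorophenyl member, +19.4 kcal/mol for the ethyl member: the difference goes from -0.8 kcal/mol to -1.6 kcal/mol, a change of 0.8 kcal/mol.

For 149 counted pairs from 178 reactions of the class, the median sizes are 19.2 kcal/mol for the shift of a reaction energy and 0.4 kcal/mol for the change of a difference; in eight pairs out of ten the change stays at 0.8 kcal/mol or less; ranking is possible in electronic energy for 101 pairs: in free energy the ranking comes out the same in 93, opposite in none, too close to call in 8; this pair is one of the pairs counted for the class.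

Given a further pair from this class, the difference in electronic energy serves as the estimate in free energy, to within 0.8 kcal/mol eight times out of ten; in 93 of the 101 ranked pairs the lower member stays the same; for a single reaction energy the median shift is 19.2 kcal/mol: at least twice a difference's 0.4 kcal/mol; the counts compare one setting with the other and give no verdict on the harmonic treatment.

This pair's own difference changes by 0.8 kcal/mol between the two settings, within the rule's 0.8 kcal/mol; in electronic energy no lower member can be named, while in free energy the ethyl member lies lower.

How often such an estimate holds was counted on some computed cases of the class; for further cases it may hold less often.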